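The methyl member: `C/[CH:5]=[CH:2]/[CH:4]=[CH:6]/CO.C[CH:7]=[O:3]>>C[C@H:5]1[CH:2]=[CH:4][C@@H:6](CO)[O:3][C@H:7]1C`. The trifluoromethyl member: `C/[CH:5]=[CH:2]/[CH:4]=[CH:6]/CO.FC(F)(F)[CH:7]=[O:3]>>C[C@@H:5]1[CH:2]=[CH:4][C@H:6](CO)[O:3][C@@H:7]1C(F)(F)F`. The pair shown is made of two reactions of a single class: from left to right as drawn, a hetero-Diels-Alder reaction of a diene with a heterodienophile each time.

One group is swapped: the methyl member has a methyl group on C7, and the trifluoromethyl member has a trifluoromethyl group there. On the left-hand side of each reaction stand two separate molecules. One is an open-chain alcohol, the same in both members, with the double bonds C5-C2 and C4-C6 linked through C2-C4, a methyl group on C5 and a hydroxymethyl group on C6. The other is an aldehyde, with C7-O3 as its carbonyl. On the right-hand side of each reaction stands one molecule with a ring of six atoms: C5, C2, C4, C6, O3 and C7. To get there, C5-C7 forms and C6-O3 forms. The three double bonds of the left-hand side are gone: C5-C2, C4-C6 and C7-O3 each drop to a single bond. C2-C4 rises to a double bond. On the left-hand side, the swapped group sits directly on the carbonyl carbon C7, an atom whose bonds change. On the right-hand side, it sits directly on the ring carbon C7, between C5 and O3.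

What is compared throughout is the electronic reaction energy at B3LYP-D3(BJ)/def2-SVP; both reaction energies are defined alike: the difference between the separate, relaxed molecules of the two sides, with the left-hand side subtracted; reaction energies are ranked with their signs, the more negative being the lower, and not ranked at 1.0 kcal/mol or less apart; in the solvent model no structure is relaxed again: reactants and products stand as optimised in the gas phase.

Taken in the gas phase, the reaction energy is -26.6 kcal/mol in the methyl member's case and -36.1 kcal/mol in the trifluoromethyl member's; the two differ by 9.5 kcal/mol, with the trifluoromethyl member the lower.

In a conductor-like polarizable continuum model of acetonitrile, -22.3 kcal/mol is computed as the reaction energy of the methyl member, -33.8 kcal/mol as that of the trifluoromethyl member; the difference comes to 11.5 kcal/mol, and the lower value belongs to the trifluoromethyl member.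

The difference, the trifluoromethyl member's reaction energy less the methyl member's, is itself a reaction energy: that of a formal exchange, the trifluoromethyl member's reaction run forwards and the methyl member's run backwards.

The step from the gas phase to the conductor-like model of acetonitrile changes the reaction energy of the methyl member by +4.3 kcal/mol and that of the trifluoromethyl member by +2.3 kcal/mol; the difference reads -9.5 kcal/mol in the gas phase and -11.5 kcal/mol in the conductor-like model of acetonitrile and so changes by 2.0 kcal/mol.

For this class the count runs over 479 pairs, which draw on 470 reactions: the median shift of a reaction energy is 2.1 kcal/mol in size, the median change of a difference 0.6 kcal/mol; eight in ten differences change by 1.3 kcal/mol or less; ranking is possible in the gas phase for 337 pairs: in the conductor-like model of acetonitrile the ranking comes out the same in 318, opposite in 1, too close to call in 18; that count includes this pair.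

For a pair of the class that was not counted, take the difference as it stands in the gas phase and use that value in the conductor-like model of acetonitrile: eight pairs out of ten stay within 1.3 kcal/mol; the ranking is kept in 318 of 337 ranked pairs; one reaction energy alone shifts by 2.1 kcal/mol in the median, at least double the 0.6 kcal/mol of a difference; what is measured is the change of medium, not the error of the continuum model.

Held against that rule, this pair's difference changes by 2.0 kcal/mol, outside the rule's 1.3 kcal/mol; in the gas phase as in the conductor-like model of acetonitrile, the lower reaction energy belongs to the trifluoromethyl member.

How often such an estimate holds was counted on some computed cases of the class; for further cases it may hold less often.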